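In `O=C/[CH:1]=[C:8](/[C:9](=O)O)[NH2:2]>>O=C[CH:1]([C:9](=O)O)[C-:8]=[NH2+:2]`, the bond to be made is C9-C1 and the bond to be broken is C9-C8. A class means here the same pattern of bonds that form, break or change their order, between the same elements; its members are steps of two public data sets, computed anew.

The reactant is an open chain of four carbons: the carboxylic acid carbon C9, then C8, then C1, then the formyl carbon. C1 carries the formyl group and one hydrogen, and a double bond joins it to C8. C8 carries the amino group, whose nitrogen is N2, and the carboxylic acid group through C9; it bears no hydrogen. Across the C8-C1 double bond, as drawn, the formyl group stands cis to the amino group and trans to the carboxylic acid group. The reactant has no formal charges, and neither side of the reaction contains a ring.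

The carboxylic acid group changes its point of attachment from C8 to its neighbour C1. At the saddle point, C9, C1 and C8 are the atoms of a three-membered ring, and C8-N2 lies outside that ring. No bond to hydrogen changes anywhere in the step. As drawn, C8-C1 drops to a single bond and C8-N2 rises to a double bond. What is new in the product is the carbon C1 with four single bonds, to the formyl carbon, C9, C8 and its hydrogen, and a two-coordinate C8 with a formal negative charge, bonded to C1 and N2. N2 keeps its two hydrogens and now bears a formal positive charge.

Geometries from B3LYP-D3(BJ)/def2-SVP; on them electronic energies in the gas phase, barriers from the minimum at the reactant end of the path. 72.9 kcal/mol at M06-2X/def2-TZVP, 72.4 kcal/mol at ωB97M-V/def2-TZVP: this step's barrier moves by -0.5 kcal/mol between the two. Over 116 steps of the class, computed alike, that change has a median of -0.3 kcal/mol; its middle eight tenths run from -1.1 kcal/mol to +0.6 kcal/mol: this step lies inside that span. The class's median move, -0.3 kcal/mol, is small: what counts on a next step of this class computed alike is the allowance: the barrier at M06-2X/def2-TZVP with the median added came within 0.9 kcal/mol of the barrier at ωB97M-V/def2-TZVP in eight of ten or more of these steps. For this step too the sum came within the allowance: 72.6 kcal/mol, 0.2 kcal/mol from its barrier at ωB97M-V/def2-TZVP; taken as it is, the barrier at M06-2X/def2-TZVP misses that at ωB97M-V/def2-TZVP by 0.5 kcal/mol; this step is itself among the 116 steps counted.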